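How high is the barrier of `CC[C:8]#[N+:5][O-:7].O=C1C=CC(=O)[CH:4]=[C:3]1Cl>>CC[C:8]1=[N:5][O:7][C@:3]2(Cl)C(=O)C=CC(=O)[C@H:4]12`, and how far does that number differ from one surrounding to another?

Let us start with the ring of five atoms in which the bonds change at the saddle point: C8, N5, O7, C3 and C4. Take these atoms in turn. C8, N5 and O7 form a chain in `CC[C:8]#[N+:5][O-:7]`. C8 carries an ethyl group and is triply bonded to N5, which bears a formal positive charge, and O7 ends the chain with a formal negative charge. The other two atoms, C3 and C4, belong to the six-membered ring of `O=C1C=CC(=O)[C:3](Cl)=[CH:4]1`. That ring holds two carbonyl groups and two carbon-carbon double bonds, and C3 and C4 are the two ends of one of those double bonds. C3 carries the chlorine, C4 carries a hydrogen, and each of them is attached to a carbonyl carbon.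

Now read the right-hand side of the arrow to see how the ends of the chain meet this double bond. C8-C4 is a new bond at the hydrogen-bearing carbon, and O7-C3 is a new bond at the chlorine-bearing carbon, so two bonds form. C4-C3 drops to a single bond. C8-N5 is drawn triple on the left and double on the right, and the formal charges on N5 and O7 are gone. The result, `CC[C:8]1=[N:5][O:7][C@:3]2(Cl)C(=O)C=CC(=O)[C@H:4]12`, has a five-membered ring with oxygen and nitrogen side by side, and this ring shares the bond C4-C3 with the six-membered ring. C3 now holds chlorine, O7, C4 and a carbonyl carbon; C4 holds hydrogen, C8, C3 and the other carbonyl carbon. Both carbonyl groups and the second double bond of the six-membered ring stay as they were drawn.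

Energies are electronic, at B3LYP-D3(BJ)/def2-SVP; the barrier is counted from the complex of the two partners; each number in a solvent rests on single points at the gas-phase geometries and is set against the gas phase; 0.5 kcal/mol or less counts as about the same. The calculation finds a barrier of 14.4 kcal/mol in the gas phase. The conductor-like model lowers the barrier by 0.2 kcal/mol in acetonitrile and lowers it by 0.1 kcal/mol in toluene: both count as about the same as in the gas phase. SMD leaves the barrier unchanged to the tenth of a kcal/mol in acetonitrile and raises it by 0.4 kcal/mol in toluene: both count as about the same as in the gas phase. Which of the two continuum models is used, the conductor-like one or SMD, moves the barrier by no more than 0.5 kcal/mol for either solvent. The charges are IAO charges. The labelled atoms are C8, N5 and O7 of the chain and C3 and C4 of the six-membered ring; at them C8-C4 and O7-C3 form, C4-C3 drops to a single bond, and C8-N5 is drawn triple on the left and double on the right. Signs aside, the labelled atoms bear 0.11 e less charge at the transition state than at the reactant end of the path. Of every 100 steps computed alike whose labelled atoms bear over 0.10 e less charge, signs aside, at the transition state, acetonitrile in the conductor-like model lowers the barrier in 30, leaves it about the same in 35 and raises it in 35: this step is one of the 35 with about the same barrier; in SMD acetonitrile leaves this step's barrier about the same.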